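`c1ccc(C[SiH2:1][CH2:5][C:9]#[N:6])cc1`

One change separates these two molecules: the group on Si1. The benzyl member is `N#CC[SiH2]Cc1ccccc1`. The 2-methoxyphenyl member is `COc1ccccc1[SiH2]CC#N`. The cyanomethyl unit on silicon is common to both.

I draw the step for the benzyl member: `c1ccc(C[SiH2:1][CH2:5][C:9]#[N:6])cc1>>c1ccc(C[SiH2:1][N:6]=[C:9]=[CH2:5])cc1`. I read the bonds off the drawing. Si1-N6 forms. Si1-C5 breaks. The same two bonds change in the 2-methoxyphenyl member. Silicon moves from the methylene carbon of that unit to its nitrogen.

Now I place the change. The varied group stands on Si1, the atom at which both of these bonds meet. It sits directly on a reacting atom. In the benzyl member a methylene carbon stands between the ring and Si1. In the 2-methoxyphenyl member a ring carbon is bonded to Si1 itself, with the methoxy group on the neighbouring ring carbon.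

That leaves me three questions. How high is the barrier in each member? What do the two bonds at Si1 look like at the transition state? Where does the step end?

I take the energy question now. The level here is ωB97M-V/def2-TZVP//B3LYP-D3(BJ)/def2-SVP in the gas phase and the kind of energy electronic energy, save where another is named; a barrier is measured from the reactant at its lowest located minimum. On the swap of groups, going from the 2-methoxyphenyl member to the benzyl member lowers the barrier in electronic energy above the reactant at its lowest located minimum at ωB97M-V/def2-TZVP//B3LYP-D3(BJ)/def2-SVP in the gas phase by 1.9 kcal/mol, from 56.0 kcal/mol to 54.1 kcal/mol.

Next, the transition states, one bond at a time. Both bonds touch the changed atom, and I begin with the incoming nitrogen. Si1-N6 at the transition state of the benzyl member, 2.16 Å, is shorter than that bond at the transition state of the 2-methoxyphenyl member, 2.26 Å. Now the bond that silicon is leaving. Si1-C5 at the transition state of the benzyl member, 2.49 Å, is longer than that bond at the transition state of the 2-methoxyphenyl member, 2.43 Å.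

Lengths are one view, and bond orders are another. By bond order is meant the Wiberg bond order in the IAO basis, at B3LYP-D3(BJ)/def2-SVP. How far has each bond come in its member? At the transition state of the benzyl member, Si1-C5 is further along than Si1-N6. I turn to the other member. At the transition state of the 2-methoxyphenyl member, Si1-N6 is less advanced than Si1-C5. Side by side, the mean share of their change in bond order that the two forming and breaking bonds have made at the transition state of the 2-methoxyphenyl member, 49%, and that at the transition state of the benzyl member, 51%, are about the same.

How evenly do the two bonds change? The benzyl member shows a synchronicity of 0.53 at the transition state of the benzyl member, and the 2-methoxyphenyl member shows a synchronicity of 0.48 at the transition state of the 2-methoxyphenyl member. Where does the saddle point stand on the path? The transition state is central in both members. And the end of the step? The reaction energy in electronic energy between the reactant and the product, each at its lowest located minimum at ωB97M-V/def2-TZVP//B3LYP-D3(BJ)/def2-SVP in the gas phase for the 2-methoxyphenyl member, 10.8 kcal/mol, and that for the benzyl member, 10.7 kcal/mol, are about the same.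

Does the Si1-N6 distance at the transition state go with the barrier here? In this pair the lower barrier in electronic energy above the reactant at its lowest located minimum at ωB97M-V/def2-TZVP//B3LYP-D3(BJ)/def2-SVP in the gas phase goes with the shorter Si1-N6 distance at the transition state.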